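The bonds to be made and broken stand in the labelled reaction `C1CCC([S@:9]([S:7][CH3:8])=[O:6])C1>>[CH2:8]=[S:7].C1CCC([S:9][OH:6])C1`. As drawn, from left to right, this step is a syn elimination of a thiosulfinate over five centres, giving a thiocarbonyl compound and a sulfenic acid. The bond to be made is H8-O6, and the bonds to be broken are H8-C8 and S7-S9. In the reactant, the stereogenic sulfur S9 carries three groups: O6 through a double bond, S7, and a cyclopentyl ring joined through one ring carbon. S7 bears the methyl carbon C8, and H8 is one of the three hydrogens on C8. H8 passes from C8 to O6. C8-S7 rises to a double bond, giving a thiocarbonyl compound with a methylene end on S7. S9-O6 drops to a single bond, and in the sulfenic acid O6 bears the former H8 and links it to S9, which carries the cyclopentyl ring. All barriers rest on electronic energies from B3LYP-D3(BJ)/def2-SVP; barriers are heights above the reactant at its lowest located minimum; every structure stays as optimised in the gas phase; a solvent model changes the energy alone. This step's barrier is 19.6 kcal/mol in a conductor-like polarizable continuum model of acetonitrile and 19.1 kcal/mol in the SMD (solvation model based on density) continuum model of acetonitrile: the change of model shifts the barrier by -0.5 kcal/mol. Looking at all 89 counted steps of this class, the barrier shifts by a median of -0.5 kcal/mol, in eight of ten steps by -0.7 kcal/mol to -0.3 kcal/mol; this step belongs to those counted and lies within that span. With a further step of the class in view, to get the barrier in the SMD model of acetonitrile, take 0.5 kcal/mol off the one in the conductor-like model of acetonitrile, the margin being 0.2 kcal/mol (so far does the span reach from its median); what the margin covers is the shift's spread among the counted steps, not a model's error. For the step at hand, 19.6 kcal/mol less 0.5 kcal/mol gives 19.1 kcal/mol, the very value computed in the SMD model of acetonitrile, to the tenth; without the 0.5 kcal/mol of the rule the gap is 0.5 kcal/mol. A basis as small as def2-SVP describes oxidised sulfur poorly. On the same geometries the more reliable ωB97M-V/def2-TZVP puts this step's gas-phase barrier 10.6 kcal/mol higher than B3LYP-D3(BJ)/def2-SVP does.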